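The first thought on seeing `C[Se@:5](=[O:1])[CH2:7]/[CH:9]=[CH:4]/C=O>>C[Se:5][O:1][C@H:4](C=O)[CH:9]=[CH2:7]` goes to the oxygen on selenium and to the alkene carbon at the far end of the chain. Read atom by atom, the left side has Se5 carrying a methyl group, the doubly bonded O1 and the methylene carbon C7. C7 is joined to C9, C9 is double-bonded to C4, and C4 bears the aldehyde group. On the right side O1 stands between Se5 and C4, and the methyl group is still on Se5. C7 is now a terminal methylene end, double-bonded to C9, and C4 carries a hydrogen, the aldehyde group, O1 and C9. Between the two drawings C4-O1 forms and C7-Se5 breaks. C9-C7 rises to a double bond, C4-C9 drops to a single bond, and Se5-O1 drops to a single bond.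

As drawn, from left to right, this step is a [2,3]-sigmatropic rearrangement of an allylic sulfoxide or selenoxide (the Mislow-Evans type).

The forecaster pictured O1 as an internal nucleophile reaching for C4. It mistakenly thought that the aldehyde group would make C4 a better acceptor for the incoming oxygen, whereas that group makes the β carbon, C9, the electrophilic end of the alkene. From its premise about C4, the forecaster reasoned that negative charge developing in the forming region should spread partly into the carbonyl. It expected the aldehyde group to lower the barrier and not to raise it. The forecaster judged that the step should run strongly downhill from selenoxide to selenenate ester, so it expected an early transition state. The forecaster expected C4-O1 to be still long at that point. It expected C7-Se5 to be stretched only slightly past its normal length.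

The saddle point itself comes next. The calculation locates it with a single imaginary frequency of 207i cm-1. In the transition state the aldehyde carbonyl is s-cis to the C4-C9 double bond, and the reacting atoms form a ring of five atoms. What has to be settled now is how stretched each of the two drawn bonds is in this geometry. The product has C4-O1 measuring 1.42 Å at the product end of the path, and the saddle point has C4-O1 measuring 2.08 Å at the transition state. The forecast of 2.05 Å for C4-O1 came out 0.03 Å too short, which counts as a hit. For the breaking bond the reactant has C7-Se5 measuring 2.05 Å at the reactant end of the path, against C7-Se5 measuring 2.64 Å at the transition state. The forecast of 2.32 Å for C7-Se5 came out 0.32 Å too short.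

The energy of the step is the next question. Unless the sentence names something else, read every energy as electronic energy at ωB97M-V/def2-TZVP on geometries from B3LYP-D3(BJ)/def2-SVP in the gas phase and every barrier as measured from the minimum at the reactant end of the path. The step carries a reaction energy of -10.8 kcal/mol at ωB97M-V/def2-TZVP//B3LYP-D3(BJ)/def2-SVP in the gas phase, in electronic energy, between the minima at the two ends of the path. Two continuum media can be set beside the gas phase. The barrier, counted from the minimum at the reactant end of the path, rises by 1.9 kcal/mol on the way from the gas phase into the SMD (solvation model based on density) continuum model of toluene, at B3LYP-D3(BJ)/def2-SVP, in electronic energy. The barrier, counted from the minimum at the reactant end of the path, rises by 3.8 kcal/mol on the way from the gas phase into the SMD (solvation model based on density) continuum model of acetonitrile, at B3LYP-D3(BJ)/def2-SVP, in electronic energy. The gas-phase climb can then be followed through the functionals and basis sets. Level after level on the same structures (the saddle point and the minima on both sides, from B3LYP-D3(BJ)/def2-SVP), the barrier in electronic energy above the minimum at the reactant end of the path in the gas phase reads 8.7 kcal/mol at B3LYP-D3(BJ)/def2-SVP, 9.1 kcal/mol at B3LYP-D3(BJ)/6-31G(d), 11.8 kcal/mol at B3LYP-D3(BJ)/def2-TZVP, 19.2 kcal/mol at ωB97X-D/def2-TZVP and 17.6 kcal/mol at ωB97M-V/def2-TZVP. The blind forecast of 14.0 kcal/mol for the barrier in electronic energy above the minimum at the reactant end of the path at ωB97M-V/def2-TZVP//B3LYP-D3(BJ)/def2-SVP in the gas phase came out 3.6 kcal/mol too low.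

There remains the look of the transition state, and with it the electronic description of the five ring atoms. Bond orders are Wiberg bond orders in the IAO basis and charges are IAO charges, at B3LYP-D3(BJ)/def2-SVP. The two drawn bonds show C4-O1 with a bond order of 0.34 at the transition state and C7-Se5 with a bond order of 0.32. The remaining ring bonds show C9-C7 with a bond order of 1.53, C4-C9 with a bond order of 1.39 and Se5-O1 with a bond order of 1.17. The ring atoms carry charges as well. Selenium and oxygen open with 1.09 e on Se5 at the reactant end of the path and -0.85 e on O1. The saddle point has 0.73 e on Se5 at the transition state and -0.69 e on O1. The two carbons at the ends of the allyl chain open with -0.19 e on C4 at the reactant end of the path and -0.40 e on C7. The saddle point has -0.09 e on C4 at the transition state and -0.27 e on C7.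

The motion across the saddle point is the next thing to read. C4-O1 makes up 71% of the stretching of the two forming and breaking bonds in the imaginary mode, and C7-Se5 makes up 29% of the stretching of the two forming and breaking bonds in the imaginary mode. Progress in bond order completes the account. C4-O1 stands at 33% of its change in bond order at the transition state, and C7-Se5 stands at 58% of its change in bond order. C7-Se5 is further along than C4-O1 at the transition state. On average the two forming and breaking bonds stand at 46% of their change in bond order at the transition state. The step has a synchronicity of 0.73 at the transition state, and along the path the bonds change in one stage. Now the place of the saddle point on the path. The blind forecast that the transition state would be early does not hold: the saddle point is central.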